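`CC(C)=[C:2]=[O:6].CC(C)[C:1](C)=[C:7]=O`

You have four bonds to keep your eye on today, C1-C2, C7-O6, C1-C7 and C2-O6, and all four stand in this scheme: `CC(C)=[C:2]=[O:6].CC(C)[C:1](C)=[C:7]=O>>CC(C)=[C:2]1[O:6][C:7](=O)[C@:1]1(C)C(C)C`. The step drawn here, read from left to right, is a [2+2] cycloaddition of two ketenes to a 4-alkylidene beta-lactone (the diketene type).

What are the two molecules? On the left stands dimethylketene. Its C2 is the central carbon of two cumulated double bonds, with O6 on one side and a carbon bearing two methyl groups on the other. Its partner is also a ketene, but look at how the labels sit there. C7 is the central carbon, with an unlabelled oxygen on one side and C1 on the other, and C1 bears one methyl group and one isopropyl group.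

Which atoms become bonded? C1 of the substituted ketene is joined to C2 of dimethylketene, and C1-C2 is a new bond. C7 is joined to O6, and C7-O6 is the other new bond. That makes two bonds that form.

What happens to the old bonds? No bond breaks outright here. C1-C7 drops to a single bond, and C2-O6 drops to a single bond. Two double bonds stand unchanged as drawn: the one from C2 to the carbon with the two methyl groups, and the one from C7 to its unlabelled oxygen.

And what is new in the product? A four-membered ring of C1, C2, O6 and C7, with O6 as its ring oxygen. C1 now bears four different groups, the methyl group, the isopropyl group, C2 and C7, and it is drawn as a stereocentre.

Counted from the separated molecules; in this class two molecules meet at the saddle point; all at B3LYP-D3(BJ)/def2-SVP, geometries and harmonic frequencies too, as ideal gases at 298.15 K and 1 atm each. Added here are the changes in zero-point energy and thermal enthalpy and the entropy term, which is minus the temperature times the change in entropy. In electronic energy 20.4 kcal/mol, in free energy 34.4 kcal/mol: this reaction's correction comes to +14.0 kcal/mol. By itself the entropy term is +13.7 kcal/mol: two molecules that moved freely are one unit at the saddle point, and that motion is now vibration. 272 reactions of the class are counted: their median correction is +14.0 kcal/mol, and four of five run from +13.1 kcal/mol to +14.9 kcal/mol; here it lies inside that range. What to try on a further reaction of the class: add 14.0 kcal/mol, allow a margin of 0.9 kcal/mol; at least four cases in five stayed inside that. For this reaction the sum is 34.4 kcal/mol, the computed barrier 34.4 kcal/mol: a gap of 0.0 kcal/mol, inside the margin.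

How often such an estimate holds was counted on some computed cases of the class; for further cases it may hold less often.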